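`O=[C:2]([CH:6]=[N+:9]=[N-:3])[CH2:5]C1OCCO1>>[N:3]#[N:9].O=[C:2]=[CH:6][CH2:5]C1OCCO1`

`Br[CH2:5][C:2]([CH:6]=[N+:9]=[N-:3])=[O:1]>>[N:3]#[N:9].Br[CH2:5][CH:6]=[C:2]=[O:1]`

As drawn, from left to right, either reaction is a Wolff rearrangement.

The single change between the two structures is the group on C5: the 1,3-dioxolan-2-yl member carries a 1,3-dioxolan-2-yl group there and the bromo member a bromine atom, in each case bonded directly to C5, an atom that gains one bond and loses another. That ring has five atoms, two of them oxygen, and it is attached through the ring carbon standing between those two oxygens. Each reactant is a diazo ketone: the carbonyl carbon C2 is bonded to the methylene carbon C5 and to the diazo carbon C6, which bears one hydrogen and is joined to N9, with N3 at the end of the chain. In both reactions C5-C6 forms, while C5-C2 and C6-N9 break. C2-C6 rises to a double bond, and N3-N9 to a triple bond. Each reaction as drawn takes one reactant to two products: dinitrogen, made up of N9 and N3, and a ketene, in which C2 is bonded to oxygen and to C6, and C6 bears C5 with its group.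

Both members' barriers are counted from the reactant at its lowest located minimum; gaps of 1.0 kcal/mol or less are left uncalled; every barrier below is an electronic energy at B3LYP-D3(BJ)/def2-SVP; the geometries come from the gas phase for both media.

The 1,3-dioxolan-2-yl member's barrier stands at 44.4 kcal/mol and the bromo member's at 46.7 kcal/mol in the gas phase; between the two lies a gap of 2.3 kcal/mol, the 1,3-dioxolan-2-yl member being the lower.

In a conductor-like polarizable continuum model of toluene the barrier is 44.2 kcal/mol for the 1,3-dioxolan-2-yl member and 45.8 kcal/mol for the bromo member; between the two lies a gap of 1.6 kcal/mol, the 1,3-dioxolan-2-yl member being the lower.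

Going from the gas phase to the conductor-like model of toluene, the barrier of the 1,3-dioxolan-2-yl member moves by -0.2 kcal/mol, that of the bromo member by -0.9 kcal/mol; the gap between the two, counted as the bromo member's barrier less the 1,3-dioxolan-2-yl member's, changes from +2.3 kcal/mol to +1.6 kcal/mol, by 0.7 kcal/mol.

For the 65 pairs counted in this class, which 69 reactions make up, the same change of medium moves a barrier by 0.3 kcal/mol in the median and a pair's gap by 0.2 kcal/mol, sizes without sign; eight of ten gaps move by 0.3 kcal/mol or less; the order that is called in the gas phase, in 24 pairs, stands in the conductor-like model of toluene in 23, is turned round in none and is too close to call in 1; this pair is one of those counted.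

When a further pair of the class is taken up, the gap in the gas phase carries over to the conductor-like model of toluene as it is, within 0.3 kcal/mol in eight cases of ten; against a gap's 0.2 kcal/mol, a barrier's own median move is 0.3 kcal/mol: more, but not twice as much; what is counted is what the change of medium does to a pair's gap, not the error of the continuum model.

Worked on this pair: a move of 0.7 kcal/mol, beyond the allowance of 0.3 kcal/mol; the pair's order holds: the 1,3-dioxolan-2-yl member has the lower barrier in the gas phase and in the conductor-like model of toluene.

How often such an estimate holds was counted on some computed cases of the class; for further cases it may hold less often.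

Outside that comparison, on the same geometries, the more reliable ωB97M-V/def2-TZVP gives gas-phase barriers of 32.4 kcal/mol for the 1,3-dioxolan-2-yl member and 36.3 kcal/mol for the bromo member.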